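Which groups sit on the reacting atoms? The reaction as drawn is `CC(C)[C:8]#[N+:5][O-:7].O=C[C:6](Cl)=[CH2:4]>>CC(C)[C:8]1=[N:5][O:7][CH2:4][C@:6]1(Cl)C=O`. In `CC(C)[C:8]#[N+:5][O-:7]` an isopropyl group stands on C8, at one end of the three-atom chain C8, N5, O7. C8 is triple-bonded to N5, N5 bears a formal positive charge, and O7 at the other end of the chain bears a formal negative charge. In `[CH2:4]=[C:6](Cl)C=O` C6 carries a chlorine atom and an aldehyde group, while C4 is a methylene end with two hydrogens and its double bond to C6.

Which atoms join? The chain offers two ends, C8 and O7, and the carbon-carbon double bond offers two ends, C6 and C4. The product `CC(C)[C:8]1=[N:5][O:7][CH2:4][C@:6]1(Cl)C=O` shows the pairing. C8-C6 forms, joining the carbon with the isopropyl group to the carbon with the chlorine atom and the aldehyde group. O7-C4 forms, joining the oxygen to the methylene end.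

What becomes of the old bonds? C6-C4 drops to a single bond. C8-N5 drops to a double bond. The formal charges on N5 and O7 are gone, and the product as drawn bears no formal charge on any atom.

What does the new ring look like? As drawn it has five atoms, running C8, N5, O7, C4, C6 and back to C8. The isopropyl group stays on C8. C6 now has four different neighbours: the chlorine atom, the aldehyde carbon, C4 and C8. It is drawn as a stereocentre.

What shape does the saddle point take? At the transition state the aldehyde carbonyl group is s-trans to the reacting C6-C4 double bond, and the reacting atoms form a ring of five atoms there. Both new bonds belong to the same step.

How high is the barrier to this ring?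

Each number in a solvent rests on single points at the gas-phase geometries, in electronic energy at B3LYP-D3(BJ)/def2-SVP, and is set against the gas phase; the barrier is counted from the complex of the two partners; up to 0.5 kcal/mol counts as about the same. The calculation finds a barrier of 14.7 kcal/mol in the gas phase. Acetonitrile raises the barrier by 0.2 kcal/mol in the conductor-like model and raises it by 0.1 kcal/mol in SMD: both count as about the same as in the gas phase. Toluene raises the barrier by 0.1 kcal/mol in the conductor-like model and raises it by 0.4 kcal/mol in SMD: both count as about the same as in the gas phase. In the conductor-like model the barrier comes out about the same in acetonitrile and in toluene: 0.1 kcal/mol apart.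

Charges are IAO charges. The labelled atoms are, as drawn, C8, N5 and O7 of the three-atom chain and C6 and C4 of the carbon-carbon double bond, and at them C8-C6 and O7-C4 form, C6-C4 drops to a single bond and C8-N5 drops to a double bond. Signs aside, the labelled atoms bear 0.14 e less charge at the transition state than at the reactant end of the path. In every 100 steps computed alike whose labelled atoms bear over 0.10 e less charge, signs aside, at the transition state, acetonitrile in the conductor-like model lowers the barrier in 31, raises it in 33 and leaves it about the same in 36: this step belongs to the 36 with about the same barrier; in SMD acetonitrile leaves this step's barrier about the same.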